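`CO[C:8](=O)[O+:1]=[CH-:7]`

Question: for the shift of the ester carbon C8 from O1 to C7 in `CO[C:8](=O)[O+:1]=[CH-:7]`, giving `CO[C:8](=O)[CH:7]=[O:1]`, how high is the barrier, how long are the two changing bonds at the saddle point, and what kind of transition state is it?

The forecaster saw first a shift of an ester group between two neighbouring atoms. It reasoned that the reactant carries separated charges that nothing in the molecule steadies. The forecaster pictured the negative carbon as a plain hydrogen-bearing centre, and it thought the positive oxygen had no relief either. From this the forecaster concluded that the reactant would sit at a high energy, and that the product with its two ordinary carbonyl groups would sit a long distance beneath it. The forecaster also argued that the migrating carbon should be ready to take up an attack by the negative carbon. In the forecaster's view the carbonyl oxygen and the methoxy group on the migrating carbon would take up electron density during that attack, and that should keep the barrier small. A strong release of energy and an easily attacked carbon should, the forecaster reasoned, give a transition state that looks like the reactant. It expected the breaking bond to be only somewhat stretched there. It expected the forming bond to be long and mostly unmade.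

What anyone can read off the drawn structures is this. In the reactant C8 is bonded to O1, and O1 is bonded to C7, which bears one hydrogen and the formal negative charge; O1 bears the formal positive charge. In the product C8 is bonded to C7, and the formal charges are gone. So C8-O1 breaks and C8-C7 forms. At the saddle point the reacting atoms C8, O1 and C7 make a ring of three atoms.

The energies at ωB97X-D3/def2-TZVP are electronic energies in the gas phase, each side as the set optimised it: the energies and the saddle point come from the data set of Grambow, Pattanaik and Green, which checked that the motion of the imaginary mode fits the bonds that change and reports no path followed down from the saddle point. Ours, at B3LYP-D3(BJ)/def2-SVP on the set's geometries, are the bond orders (Wiberg, IAO basis), the IAO charges and any energy named at that level. The set lists the step the other way round, so the barrier at the set's level is counted from the set's energies of the saddle point and of the side told here as the reactant.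

The geometry comes before the energies. For the breaking bond the optimised structures have C8-O1 at 1.40 Å in the reactant and C8-O1 at 1.51 Å at the transition state. On this distance, the forecast of 1.62 Å for C8-O1 came out 0.11 Å too long, which counts as a hit. For the forming bond the saddle point has C8-C7 at 1.73 Å, to be set beside C8-C7 at 1.53 Å in the product. The blind forecast of 1.92 Å for C8-C7 at the transition state came out 0.19 Å too long.

Next the bond orders in the three-atom ring. The saddle point shows a C8-O1 bond order of 0.62 and a C8-C7 bond order of 0.50. The third side of the ring carries a C7-O1 bond order of 1.62. Expressed as shares of each bond's whole change: C8-O1 has made 31% of its change in bond order, and C8-C7 has made 54% of its change in bond order. C8-C7 is further along than C8-O1 at the transition state. On average the two forming and breaking bonds stand at 43% of their change in bond order at the transition state. As to the kind of transition state, the blind forecast that the transition state would be early does not hold: this is a central transition state.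

The charges on the carbon that receives the ester group can be set side by side as well. The analysis assigns a charge of -0.14 e on C7 in the reactant and a charge of 0.03 e on C7 at the transition state. For the migrating carbon it assigns a charge of 0.69 e on C8 in the reactant and a charge of 0.63 e on C8 at the transition state.

Now the energies. Between the two sides the calculation finds a -59.6 kcal/mol reaction energy. The way back has a 77.6 kcal/mol reverse barrier above the product. In the forward direction the step has a barrier of 17.9 kcal/mol above the reactant. Regarding that height, the blind forecast of 12.0 kcal/mol for the barrier came out 5.9 kcal/mol too low.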